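`O=c1o[cH:7][cH:1][cH:4][cH:9]1.COC(=O)O[CH:3]=[CH2:6]`

Trust nothing but the drawing, and begin there. In the pyrone, C9 stands next to the ring carbonyl carbon, C7 carries the ring oxygen, and C1 and C4 lie between them, each bearing a hydrogen. In the alkene, C3 carries the oxygen of the methyl carbonate group, while C6 is a bare methylene end. The two ends of each partner differ, then: C9 from C7, and C3 from C6.

The step as drawn: `O=c1o[cH:7][cH:1][cH:4][cH:9]1.COC(=O)O[CH:3]=[CH2:6]>>COC(=O)O[C@@H:3]1[C@@H:7]2OC(=O)[C@@H:9]([CH:4]=[CH:1]2)[CH2:6]1`

The step drawn here, read from left to right, is a Diels-Alder reaction of a 2-pyrone with an alkene.

Now compare the two sides. C9-C6 forms and C7-C3 forms, so the two oxygen-bearing carbons, C7 and C3, become neighbours. C6-C3, C1-C7 and C9-C4 each drop to a single bond, and C4-C1 rises to a double bond. The new ring runs through C9, C4, C1, C7, C3 and C6, while the ring oxygen and the carbonyl carbon remain as the link from C7 to C9. The methyl carbonate group comes through as drawn.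

A drawing names these bonds; it puts no price on them and no place on the path. Take each claim in turn, then, and accept none until a number stands behind it. So fix the terms ahead of any number. For the energies, unless the sentence names something else, read every energy as electronic energy at B3LYP-D3(BJ)/def2-SVP in the gas phase and every barrier as measured from the complex of the two partners. Also, by bond order is meant the Wiberg bond order in the IAO basis, by charge the IAO charge.

Look at C9-C6 and C7-C3: how long are they at a point near the start of the stretch, and how high is the energy there? 4% of the way along the stretch of the path in which the bonds change, the electronic energy at B3LYP-D3(BJ)/def2-SVP in the gas phase lies 11.9 kcal/mol above the complex of the two partners; C9-C6 measures 2.60 Å (bond order 0.07), C7-C3 measures 2.66 Å (0.05).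

Where does the transition state lie? The transition state is reached at 49% of the stretch of the path in which the bonds change.

And what does it cost to get there? The climb comes out as a barrier of 27.0 kcal/mol at B3LYP-D3(BJ)/def2-SVP in the gas phase, in electronic energy, above the complex of the two partners. Beside it stands a barrier of 29.5 kcal/mol at ωB97M-V/def2-TZVP//B3LYP-D3(BJ)/def2-SVP in the gas phase, in electronic energy, above the complex of the two partners.

How far have the two new bonds come at that transition state? At the transition state the two forming bonds stand, on average, at 42% of their change in bond order; under 40% counts as early and over 60% as late, so it is central; the per cent of the stretch measures something else, the place on the way. The path has a single stage.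

And C9-C6 and C7-C3 on the far side of the transition state: how long are they now, and how strong? 75% of the way along the stretch of the path in which the bonds change, the electronic energy at B3LYP-D3(BJ)/def2-SVP in the gas phase lies 14.7 kcal/mol above the complex of the two partners; C9-C6 measures 1.88 Å (bond order 0.77), C7-C3 measures 1.95 Å (0.73).

From the point at 75% of that stretch the energy has 30.1 kcal/mol yet to fall to the minimum at the product end of the path. The calculation gives a reaction energy of -15.4 kcal/mol at B3LYP-D3(BJ)/def2-SVP in the gas phase, in electronic energy, between the minima at the two ends of the path. B3LYP-D3(BJ)/def2-SVP puts this step's reaction energy too high: on the same geometries ωB97M-V/def2-TZVP gives -23.2 kcal/mol.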